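Take nothing on trust, and begin with what can be checked by eye. The first reaction is drawn `C[O:13][CH:10](N)[NH:4][CH3:1]>>[H]/[N:4]=[CH:10]\N.C[O:13][CH3:1]`, and the second reaction is drawn `C[C:2](=O)/[CH:7]=[CH:3]\[CH:11](N)[OH:9]>>N[CH:11]=[O:9].C[CH:2]=O.[CH:7]#[CH:3]`. Those two lines are the evidence a sceptic can hold in hand, and every claim about atoms below can be tested against them, label by label.

Start with the first reaction and with what goes in. One molecule stands on the left of the arrow. Its centre is C10, a carbon with four partners: a hydrogen, an amino group, the oxygen O13 of a methoxy group and the nitrogen N4 of a methylamino group. The methyl carbon C1 sits on N4, and N4 keeps one hydrogen of its own. The other methyl group sits on O13 and bears no label: none of its bonds changes. Count the bonds to hydrogen on the left: three on each methyl group, one on N4, one on C10 and two on the amino group, ten in all. Now test the right side. Two molecules stand there. One holds N4 doubly bonded to C10, with the amino group and the hydrogen still on C10: that is formamidine. The other holds O13 between two methyl groups: that is dimethyl ether. Four bonds change, and each can be checked against the labels. C1-N4 breaks. C10-O13 breaks. C1-O13 forms. C10-N4 rises to a double bond. In plain words, the methyl group on N4 ends up on O13, and O13 leaves C10 with that methyl group attached. Does any bond to hydrogen change? Go through the ten on the drawing: the hydrogen on N4 is still there on the right, the hydrogen on C10 is still there, and the methyl groups and the amino group keep theirs. The reacting atoms are C1, N4, C10 and O13, and at the transition state they form a ring of four atoms. Neither side of the arrow holds a ring.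

Each barrier is counted from the minimum at the reactant end of the path; all stand at ωB97M-V/def2-TZVP on geometries from B3LYP-D3(BJ)/def2-SVP in the gas phase. A frequency calculation at B3LYP-D3(BJ)/def2-SVP gives the zero-point and thermal terms; the temperature is 298.15 K. From electronic energy to free energy, the first reaction's barrier in kcal/mol reads 93.9 (electronic energy), 89.7 (zero-point energy added), 90.2 (enthalpy), 88.8 (free energy, harmonic, 1 atm), 89.0 (free energy, low modes after Grimme, 1 M).

Now the second reaction, and again the left side of the arrow. One molecule stands there too. Its chain has five carbons: a methyl group, the carbonyl carbon C2, the alkene carbons C7 and C3, and C11. C2 belongs to an acetyl group. C11 bears a hydrogen, an amino group and the hydroxyl oxygen O9, and H9 is the hydrogen on O9. C2 and C11 stand on the same side of the double bond between C7 and C3. Counted the same way, the left side has nine bonds to hydrogen: three on the methyl group, one each on C7, C3 and C11, two on the amino group and one on O9. The right side holds three molecules. Formamide carries C11 doubly bonded to O9, with the amino group kept. Acetaldehyde carries C2 with its methyl group, its carbonyl oxygen and the former H9. Acetylene is what remains of C7 and C3. Six bonds change here, and the same check applies. O9-H9 breaks. C2-H9 forms. C11-C3 breaks. C2-C7 breaks. C11-O9 rises to a double bond. C3-C7 rises to a triple bond. Exactly one of the six is new. H9 ends up on C2, and the molecule comes apart at the two carbon-carbon bonds on either side of the alkene. A bond to hydrogen is plainly among the changes here: H9 leaves O9. The reacting atoms H9, O9, C11, C3, C7 and C2 form a ring of six atoms at the transition state.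

The second reaction's barrier in kcal/mol: electronic energy 98.9; with zero-point energy 92.3; enthalpy 92.8; free energy (harmonic, 1 atm) 91.8; free energy (low modes after Grimme, 1 M) 91.8.

Back to the left side of each arrow: each drawing starts from a single molecule. From 1 atm to 1 M neither free-energy barrier moves: in each reaction one species becomes one saddle point. The low modes' treatment after Grimme moves the first reaction's barrier by about +0.3 and the second's by about 0.0 kcal/mol in the last step, apart from the standard state.

Return to the drawings for what the two share. Each reactant holds one carbon with a hydrogen, an amino group and an oxygen on it. Each reaction leaves that carbon with its hydrogen and its amino group, doubly bonded to an atom it was already joined to. The partner in that double bond is a nitrogen in one drawing and an oxygen in the other. What travels is a methyl group in one, passing from nitrogen to oxygen, and a hydrogen in the other, passing from oxygen to carbon. What is left over is one ether in one drawing, an aldehyde and an alkyne in the other. The two drawings part in many further ways, and a careful reader keeps all of them in view.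

Reading the two drawings side by side, in the second reaction a hydrogen is among the atoms whose bonds form or break, in the first reaction none is; both start from one molecule and end as more than one; the two are paired because their electronic barriers lie within 5.0 kcal/mol, their heavy atoms within three, they share no molecule and are not of one class. The second reaction's barrier is the higher in both: by 5.0 kcal/mol in electronic energy and by 2.8 kcal/mol in free energy (low modes after Grimme, 1 M), a gap narrower by 2.2 kcal/mol. Zero-point energy gives +2.4, the step to enthalpy 0.0, the step to free energy -0.4 and the last step +0.2 kcal/mol to the first reaction's barrier less the second's: in sum +2.2 kcal/mol, from -5.0 kcal/mol in electronic energy to -2.8 kcal/mol in free energy (low modes after Grimme, 1 M); a plus raises the first reaction's barrier against the second's. No other step moves the gap as far as zero-point energy does; among pairs of this kind (a hydrogen at the changing bonds in one reaction alone; both from one molecule to more than one) drawn as this one is, computed alike, in which one step leads at all, it is that step in 81 of every 100. Adding zero-point energy moves the second reaction's barrier by -6.6 and the first reaction's by -4.2 kcal/mol: the second reaction's step is the lower by 2.4 kcal/mol.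

The bond O9-H9 sits in the hydroxyl group on C11, the carbon that also bears the amino group. Counted in both reactions, above 2,500 cm-1 the first reaction has ten modes in the reactant and ten at the saddle point, the second nine and eight; in both the first count equals the number of bonds to hydrogen atoms; in the second reaction one bond to hydrogen breaks, O9-H9, and one such mode is missing at the saddle point; in the first reaction none breaks and none is missing. Divided between the hydrogen stretches and everything else, the first reaction's zero-point step has 0.0 from the modes above 2,500 cm-1 and -4.2 kcal/mol from all other modes together, the second's -4.7 and -1.9 kcal/mol: the part of the modes above 2,500 cm-1 is the lower in the second reaction, by 4.7 kcal/mol. Our pair has a hydrogen among the changing bonds in one reaction alone, and for it the zero-point step is the lower where a hydrogen is among the atoms whose bonds form or break, as in 82 of 100 pairs of this kind; here every pair of the kind is counted, whichever step leads, and only the two zero-point steps are compared. The modes above 2,500 cm-1 are the stretches of the bonds to hydrogen; in the second reaction the hydrogen whose bond breaks has no such stretch at the saddle point, and that stretch's zero-point energy comes off the barrier; of the 4.7 kcal/mol that the modes above 2,500 cm-1 put between the two zero-point steps, all other modes together take back 2.3 kcal/mol.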